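Which bonds change between the named atoms of `N[C:3](N)=[N:7]O.C=[CH:5]C>>C=[C:5](C)[C:3](N)(N)[NH:7]O`, and what margin does this step give for a further step of its class? In hydroxyguanidine, C3 bears two amino groups and a double bond to N7, and N7 bears a hydroxy group. In propene, C5 is the inner alkene carbon: it bears a methyl group, H5 and, through its double bond, a methylene end. The bonds that change in this step: a carbon-carbon bond forms, a hydrogen-nitrogen bond forms, a carbon-hydrogen bond breaks and a carbon-nitrogen double bond becomes a single bond; the members of its class, steps that start from two molecules, drawn from a public data set and recomputed here, share this pattern. Of a structure only the changing bonds, and which of them have an atom in common, decide on membership; 10 non-hydrogen atoms is the largest member's size. C5-C3 forms between the carbon with the two amino groups and the inner alkene carbon of propene, and C5-H5 breaks. H5 ends on the nitrogen of the former double bond, where H5-N7 forms, and C3-N7 drops to a single bond. At the saddle point the reacting atoms C3, N7, H5 and C5 form a ring of four atoms. The product has C3 as a saturated carbon with C5, N7 and the two amino groups on it; N7 now bears the former H5 beside its hydroxy group, and C5 bears C3 in the place of H5. Both barriers count from the separated molecules, at B3LYP-D3(BJ)/def2-SVP in the gas phase, with geometries and harmonic frequencies of that level; in this class two molecules meet at the saddle point. To the electronic barrier is added the change in zero-point energy, the energy that a molecule's vibrations keep even at absolute zero. A correction of -1.5 kcal/mol leads from this step's barrier of 67.1 kcal/mol in electronic energy to 65.6 kcal/mol with zero-point energy. Counted over 75 of the class's steps, the correction has a median of -1.8 kcal/mol; the middle four fifths reach from -2.5 kcal/mol to -0.5 kcal/mol; the step told here lies inside that range. The rule to carry over: electronic barrier less 1.8 kcal/mol gives the barrier with zero-point energy, within 1.3 kcal/mol for at least four in five counted steps. What the median correction gives here, 65.3 kcal/mol, misses the computed 65.6 kcal/mol by 0.3 kcal/mol: inside the margin.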